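Let us put the step on the board and look at it for a moment: `C[CH:3][c:2]1sc(C(=O)c2cccc(-c3occc3C(=O)O)c2)c[cH:8]1.O=S(=O)(c1ccccc1)[CH:9]=[CH2:4]>>C[C@H:3]([c:2]1sc(C(=O)c2cccc(-c3occc3C(=O)O)c2)c[cH:8]1)[CH2:4][CH:9]S(=O)(=O)c1ccccc1`.

The forecaster thought at once of the radical on C3 next to the thiophene ring, which would attack the terminal carbon C4 of the phenyl vinyl sulfone and leave a new radical on C9. The forecaster reasoned that the attacking radical would be strongly delocalised, with its spin spread from C3 through C2 and C8 around the ring and on into the ketone carbonyl group. It argued that addition would give up all of this delocalisation, while the new radical beside the sulfonyl group would get only weak stabilisation in return. The step should therefore be only moderately exothermic, and its barrier should sit clearly above that of a simple alkyl radical.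

The sulfonyl group should help by lowering the acceptor orbital of the alkene, but the forecaster expected limited polar assistance because the acyl group would make the radical less nucleophilic. In the gas phase the forecaster pictured the two partners stacked together, and it reasoned that part of their attraction would be lost in the more tightly oriented transition state. That loss should push the barrier up further. The forecaster mistakenly held that a stabilised radical should give a fairly early transition state, whereas stabilising the attacking radical makes the transition state later. On that mistaken premise, the forecaster expected the forming C3-C4 bond there to be slightly longer than for reactive alkyl radicals.

Let us leave all that on the left of the board and fill in the right-hand side. The change drawn is an attack of a carbon radical on an alkene that carries an acceptor group. The origin of the geometries and energies is the neural network potential OrbMol v2. We keep one convention from here on: counting starts at the two partners' complex, in gas-phase electronic energy.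

How high does the barrier lie, then? The calculation arrives at a barrier that comes to 14.8 kcal/mol. The blind forecast of 12.0 kcal/mol for the barrier ended up 2.8 kcal/mol too low. The reaction as a whole comes with a reaction energy of -9.5 kcal/mol from one end of the path to the other. Only one starting arrangement and conformer of the partners was followed.

Now we take the bonds one at a time, beginning on the alkene. C4-C9 is the double bond of the phenyl vinyl sulfone as drawn, and it drops to a single bond in the product. The three pictures give C4-C9 of length 1.32 Å at the path's start, C4-C9 at 1.37 Å at the saddle and C4-C9 at 1.48 Å at the path's end.

We move across the board to the substrate, where C3 is joined to C2 of the thiophene ring. That link appears as C3-C2 at 1.37 Å at the reactant end of the path, C3-C2 at 1.44 Å at the saddle and C3-C2 at 1.51 Å at the product end of the path. Inside the ring, the neighbouring bond appears as C2-C8 at 1.42 Å at the path's start, C2-C8 at 1.38 Å at the transition state and C2-C8 at 1.37 Å at the path's product end.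

That leaves the one new bond on the board, the bond that joins the two molecules. The product carries a C3-C4 length of 1.54 Å at the product end of the path, and the optimised saddle point shows a C3-C4 separation of 2.12 Å at the saddle point. The guess of 2.27 Å for C3-C4 turned out 0.15 Å too long. The potential mimics ωB97M-V with def2-TZVPD.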